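What stays the same on both sides of the step is everything in the rings: the indane with its adjacent methoxy groups and its stereocentre, and the piperidine ring, in `COc1cc2c(cc1OC)[C@@H]([CH2:6][C:4](=[O:2])[N:5]1[CH2:1]CCC[CH2:3]1)CC2`. The step is a rotation around the carbon-nitrogen bond in a tertiary amide. The carbonyl carbon C4 carries O2, the methylene C6 that leads back to the stereocentre of the indane, and N5 of the piperidine, whose ring carbons C1 and C3 are both bonded to N5. OrbMol v2 (a neural network potential) gave both geometries and energies. The drawing gives the connections and leaves the motion open. Which ring carbon sits beside O2 at each end? Does N5 keep its shape on the way over, or does it fold? How much does the C4-N5 bond give at the top? What does the crossing cost, and do both ends sit level?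

Take the ring carbons first; they are the marks to follow on the drawing. C3 and C1 trade places: C3 is on the side of O2 in the form it leaves, C1 in the form it reaches. C6-C4 turns as well on the way. Now read the torsions, each one taken from the oxygen across to a ring carbon. In the form it leaves the torsion O2-C4-N5-C3 is about -5°, at the saddle point 63°, in the form it reaches about -165°. In the form it leaves the torsion O2-C4-N5-C1 is about 180°, at the saddle point -59°, in the form it reaches about -5°. At the saddle point C3 and C1 straddle the carbonyl plane and lean toward O2.

Next come the bonds and the nitrogen. C4-N5 moves from 1.36 Å in the form it leaves to 1.44 Å at the transition state and to 1.37 Å in the form it reaches. In the form it leaves the angle sum at N5 is 360°, at the saddle point about 330°, in the form it reaches 358°. C4-O2 passes from 1.23 Å in the form it leaves to 1.20 Å at the transition state and to 1.22 Å in the form it reaches. C4-C6 moves from 1.52 Å in the form it leaves to 1.51 Å at the saddle point and to 1.52 Å in the form it reaches.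

Last, the energies. Gas-phase electronic energy is meant, measured from the starting minimum. The path crosses a saddle point 17.2 kcal/mol above the start. A single starting conformer stands behind the barrier. Counted from the start, the final form is 3.2 kcal/mol higher. The potential approximates ωB97M-V in def2-TZVPD. The ledger closes with a return barrier of 14.0 kcal/mol. Only one of the two ways over the top was calculated.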